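`O=c1o[cH:8][cH:3][cH:5][cH:4]1.CN(C)C(=O)[CH:7]=[CH2:6]`

What is the barrier of this step, and from where is it counted?

Start with the atoms that react. In the pyrone ring, C8 carries the ring oxygen and C4 sits next to the ring carbonyl carbon. In the alkene, C7 bears the dimethylamide group and C6 is a methylene end. Written out, the reaction is `O=c1o[cH:8][cH:3][cH:5][cH:4]1.CN(C)C(=O)[CH:7]=[CH2:6]>>CN(C)C(=O)[C@H:7]1[C@H:8]2OC(=O)[C@H:4]([CH:5]=[CH:3]2)[CH2:6]1`. Two bonds form, C4-C6 and C8-C7. C6-C7 drops to a single bond and C5-C3 gains double-bond character.

As drawn, from left to right, this step is a Diels-Alder reaction of a 2-pyrone with an alkene.

From the structures one would expect a cost. The forecaster reasoned that the pyrone ring has some aromatic character to give up as the new bonds form. That loss should raise the barrier above that of an open-chain diene, and it should also eat into the energy released. The forecaster judged the activation by the dimethylamide group to be weaker than that by an ester group. The forecaster reasoned that two pi bonds become two sigma bonds, so it expected a downhill step.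

Now to the numbers, and first to their terms: the level is ωB97M-V/def2-TZVP//B3LYP-D3(BJ)/def2-SVP in the gas phase and the energies are given in electronic energy, unless something else is named; a barrier is counted from the separated molecules. The calculation gives a barrier in electronic energy above the separated molecules at ωB97M-V/def2-TZVP//B3LYP-D3(BJ)/def2-SVP in the gas phase that comes to 19.1 kcal/mol. The blind forecast of 26.0 kcal/mol for the barrier in electronic energy above the separated molecules at ωB97M-V/def2-TZVP//B3LYP-D3(BJ)/def2-SVP in the gas phase came out 6.9 kcal/mol too high.

That count begins at the separated molecules. The two partners can also form a complex, and the count can begin there. The same saddle point then has a barrier in electronic energy above the complex of the two partners at ωB97M-V/def2-TZVP//B3LYP-D3(BJ)/def2-SVP in the gas phase that comes to 25.7 kcal/mol. Counted from the complex of the two partners the barrier in electronic energy at B3LYP-D3(BJ)/def2-SVP in the gas phase is 8.7 kcal/mol higher than counted from the separated molecules. Keep basis-set superposition in mind: with a double-zeta basis, partners that sit close use each other's basis functions, so the complex and the saddle point both come out a few kcal/mol too low relative to the separated molecules.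

Now keep the structures and change the method. With the saddle point and the minima on both sides kept as optimised at B3LYP-D3(BJ)/def2-SVP, the barrier in electronic energy above the separated molecules in the gas phase comes to 14.3 kcal/mol at B3LYP-D3(BJ)/def2-SVP, 18.8 kcal/mol at B3LYP-D3(BJ)/def2-TZVP, 16.8 kcal/mol at M06-2X/6-311+G(d,p), 18.8 kcal/mol at M06-2X/def2-TZVP and 19.1 kcal/mol at ωB97M-V/def2-TZVP. Taken one change at a time, in electronic energy in the gas phase, the change from B3LYP-D3(BJ)/def2-SVP to B3LYP-D3(BJ)/def2-TZVP//B3LYP-D3(BJ)/def2-SVP raises the barrier, counted from the separated molecules, by 4.5 kcal/mol. Next, in electronic energy in the gas phase, the change from B3LYP-D3(BJ)/def2-SVP to M06-2X/6-311+G(d,p)//B3LYP-D3(BJ)/def2-SVP raises the barrier, counted from the separated molecules, by 2.5 kcal/mol, and in electronic energy in the gas phase, the change from B3LYP-D3(BJ)/def2-SVP to M06-2X/def2-TZVP//B3LYP-D3(BJ)/def2-SVP raises the barrier, counted from the separated molecules, by 4.5 kcal/mol.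

The surroundings come last. Here, going from the gas phase to a conductor-like polarizable continuum model of acetonitrile at B3LYP-D3(BJ)/def2-SVP, in electronic energy, moves the barrier, counted from the separated molecules, by 0.8 kcal/mol, which counts as about the same, and going from the gas phase to the SMD (solvation model based on density) continuum model of acetonitrile at B3LYP-D3(BJ)/def2-SVP, in electronic energy, lowers the barrier, counted from the separated molecules, by 1.2 kcal/mol. Two further continuum models belong beside these: going from the gas phase to a conductor-like polarizable continuum model of toluene at B3LYP-D3(BJ)/def2-SVP, in electronic energy, moves the barrier, counted from the separated molecules, by 0.2 kcal/mol, which counts as about the same, and going from the gas phase to the SMD (solvation model based on density) continuum model of toluene at B3LYP-D3(BJ)/def2-SVP, in electronic energy, moves the barrier, counted from the separated molecules, by 0.1 kcal/mol, which counts as about the same.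

Where does the step lead? The path has a -23.4 kcal/mol reaction energy in electronic energy between the minima at the two ends of the path at ωB97M-V/def2-TZVP//B3LYP-D3(BJ)/def2-SVP in the gas phase. Its geometry level has a -16.7 kcal/mol reaction energy in electronic energy between the minima at the two ends of the path at B3LYP-D3(BJ)/def2-SVP in the gas phase. The two sides show a -30.0 kcal/mol reaction energy in electronic energy between the separate, relaxed molecules of the two sides at ωB97M-V/def2-TZVP//B3LYP-D3(BJ)/def2-SVP in the gas phase. The blind forecast of -18.0 kcal/mol for the reaction energy in electronic energy between the separate, relaxed molecules of the two sides at ωB97M-V/def2-TZVP//B3LYP-D3(BJ)/def2-SVP in the gas phase came out 12.0 kcal/mol too high.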